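The forecaster's first thought was that too much would have to be organised at one saddle point. The molecule is `C[C@H]1COC1=O`, a four-membered lactone with a methyl group on the ring carbon next to the carbonyl carbon. The product is the open chain `CC(=O)CC=O`, and the labelled reaction is `O=[C:5]1[O:2][CH2:3][C@@H:1]1[CH3:8]>>O=[C:5]([CH3:8])[CH2:1][CH:3]=[O:2]`. Read off the drawings, O2-C5 breaks and the ring is gone in the product. The methyl carbon changes partners: C8-C1 breaks and C8-C5 forms. The hydrogen changes partners as well: C3-H3 breaks and C1-H3 forms. C3-O2 rises to a double bond, so C3 is an aldehyde carbon in the product and C5 a ketone carbon.

The forecaster reasoned that a hydrogen shift and a methyl shift would have to be arranged while the ring bond to oxygen stretches. It argued that a neutral closed-shell molecule without catalyst or polar help should pay a very high price for that, and it expected a barrier above that of a plain ring opening. The forecaster pictured the migrating hydrogen sitting about equally between C3 and C1, so that C1-H3 should be somewhat stretched against a normal bond of its kind. For O2-C5 it expected a bond well stretched but still interacting, since in the forecaster's view the ring would have to open before the methyl group could reach C5. The forecaster judged that several bonds would be partly made and partly broken, and it guessed a central transition state.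

The data set of Grambow, Pattanaik and Green reports no path followed down from this saddle point; it checked that the motion of the imaginary mode fits the bonds that change. The saddle point and the energies at B97-D3/def2-mSVP are the set's: electronic energies in the gas phase, each side as the set optimised it. Ours, at B3LYP-D3(BJ)/def2-SVP on the set's geometries, are the bond orders (Wiberg, IAO basis), the IAO charges and any energy named at that level.

The hydrogen is the place to look at the saddle point. The optimised structure there has a C3-H3 distance of 1.15 Å at the transition state, set against a C3-H3 distance of 1.10 Å in the reactant. To its new partner the same structure shows a C1-H3 distance of 1.87 Å at the transition state, where the open chain has a C1-H3 distance of 1.10 Å in the product. On that new bond to hydrogen: the blind forecast of 1.40 Å for C1-H3 at the transition state is 0.47 Å shorter than the calculated value.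

Next the ring bond to oxygen. In the lactone the calculation finds an O2-C5 distance of 1.39 Å in the reactant, and the saddle point has an O2-C5 distance of 1.93 Å at the transition state. The forecast of 2.05 Å for O2-C5 is 0.12 Å longer than the calculated value and counts as a hit.

The methyl carbon sits between its two partners, with a C8-C1 distance of 2.27 Å and a C8-C5 distance of 1.68 Å. The bond orders tell how these bonds compare with those of the hydrogen: at the transition state, C8-C1 is further along than C3-H3, and at the transition state, C8-C5 is further along than C1-H3. For the ring bond, at the transition state, C3-H3 is less advanced than O2-C5. As shares of change, C8-C1 stands at 79% of its change in bond order at the transition state, and C1-H3 stands at 13% of its change in bond order. Over the whole set, on average the several forming and breaking bonds stand at 49% of their change in bond order. As to where the saddle point lies between the two sides: the blind forecast that the transition state would be central holds: this is a central transition state.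

Now the energies. The two sides are separated by a reaction energy of 2.0 kcal/mol. The way back meets a reverse barrier above the product that comes to 91.4 kcal/mol. In the forward direction the lactone faces a barrier of 93.4 kcal/mol above the reactant. Against this height, the blind forecast of 80.0 kcal/mol for the barrier lies 13.4 kcal/mol under the calculated value.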